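`[CH:4]#[N+:1][O-:7].FC(F)(F)/[N:5]=[CH:2]/c1ccccc1>>FC(F)(F)[N:5]1[CH:4]=[N:1][O:7][C@H:2]1c1ccccc1`

`Cl[C:4]#[N+:1][O-:7].FC(F)(F)/[N:5]=[CH:2]/c1ccccc1>>FC(F)(F)[N:5]1[C:4](Cl)=[N:1][O:7][C@@H:2]1c1ccccc1`

As drawn, from left to right, either reaction is a 1,3-dipolar cycloaddition of a nitrile oxide to an imine.

The single change between the two structures lies on C4 of the nitrile oxide: the hydrogen member carries a hydrogen atom there, and the chloro member carries a chlorine atom. In both members the nitrile oxide is a chain of three atoms, with C4 triply bonded to N1 and N1 bonded to O7; N1 bears a formal positive charge and O7 a formal negative charge. The imine is common to both members. Its N5 is doubly bonded to C2 and bears a trifluoromethyl group, and C2 bears a phenyl ring and a hydrogen atom. Two bonds form, C4-N5 and O7-C2, and no bond breaks as drawn. N5-C2 drops to a single bond, and C4-N1 drops to a double bond. The changed group therefore stands directly on a reacting atom: C4 gains a bond to N5. Each product is a neutral ring of five atoms, in the sequence N5, C4, N1, O7, C2. In this ring, C4 is doubly bonded to N1 and keeps its hydrogen or chlorine atom, N5 keeps the trifluoromethyl group, and C2, a stereocentre bonded to both O7 and N5, keeps the phenyl ring.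

Gaps of 1.0 kcal/mol or less are left uncalled; both kinds of energy are asked on one set of geometries, optimised at B3LYP-D3(BJ)/def2-SVP, with the harmonic frequencies from there; the two barriers have one kind of zero: the separated molecules; every barrier below is computed at B3LYP-D3(BJ)/def2-SVP in the gas phase; to get the zero-point-corrected energy, the harmonic vibrations' zero-point energy is added to the electronic energy.

In electronic energy, the hydrogen member has a barrier of 9.5 kcal/mol and the chloro member one of 3.8 kcal/mol: the two lie 5.7 kcal/mol apart, and the chloro member has the lower barrier.

In the zero-point-corrected energy the barrier is 10.7 kcal/mol for the hydrogen member and 4.4 kcal/mol for the chloro member: the two lie 6.3 kcal/mol apart, and the chloro member has the lower barrier.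

The change from electronic energy to the zero-point-corrected energy moves the hydrogen member's barrier by +1.2 kcal/mol and the chloro member's by +0.6 kcal/mol; taken as the chloro member's barrier less the hydrogen member's, the gap is -5.7 kcal/mol in electronic energy and -6.3 kcal/mol in the zero-point-corrected energy, a move of 0.6 kcal/mol.

With 70 pairs of 61 reactions of this class counted, the sizes of the moves have these medians: 1.0 kcal/mol for a barrier, 0.4 kcal/mol for a gap; for eight of ten gaps the move is 0.7 kcal/mol or less; 59 of the pairs have a gap that is called in electronic energy: in the zero-point-corrected energy the order is kept in 58 of these, turned round in none and too close to call in 1; the count holds this pair too.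

As for a further pair of this class, the gap in the zero-point-corrected energy is usually found within 0.7 kcal/mol of the gap in electronic energy; against a gap's 0.4 kcal/mol, a barrier's own median move is 1.0 kcal/mol: twice as much or more; how true the harmonic treatment is lies outside these numbers.

This pair's own move of the gap, 0.6 kcal/mol, lies within the 0.7 kcal/mol of eight in ten; the pair's order holds: the chloro member has the lower barrier in electronic energy and in the zero-point-corrected energy.

How often such an estimate holds was counted on some computed cases of the class; for further cases it may hold less often.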